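What barrier does this sulfoxide have in two kinds of calculation, and what should I allow for on a next step of its class?

Start with the groups on and next to the reacting atoms in the drawing: `C[S@:9](=[O:6])[CH:5]1CCC(C#N)(C#N)C[CH2:7]1>>C[S:9][OH:6].N#CC1(C#N)CC[CH:5]=[CH:7]C1`. The step drawn here, read from left to right, is a sulfoxide syn elimination. The reactant is a six-membered carbon ring. C5, a ring carbon, bears the sulfinyl group, in which S9 carries a methyl group and a double bond to O6. C7, the ring neighbour of C5, is a methylene carbon, and H7 is one of its two hydrogens. On its other side C7 is joined to a further methylene group, and that group leads to the ring carbon with two cyano groups, which stands opposite C5. C5-S9 and H7-C7 break, and H7-O6 forms: H7 passes from C7 to O6. C7-C5 rises to a double bond, and S9-O6 drops to a single bond. The ring product is `N#CC1(C#N)C[CH:7]=[CH:5]CC1`, with C5 and C7 now alkene carbons bearing one hydrogen each, and the sulfur product is `C[S:9][OH:6]`, in which O6 is a hydroxyl oxygen on S9.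

Geometries from B3LYP-D3(BJ)/def2-SVP; on them electronic energies in the gas phase, barriers from the reactant at its lowest located minimum. Between M06-2X/def2-TZVP and ωB97M-V/def2-TZVP this step's barrier moves by +1.5 kcal/mol: from 35.1 kcal/mol to 36.6 kcal/mol. Its class, 121 steps computed alike, has a median of +1.5 kcal/mol for that change, with eight of ten from +1.0 kcal/mol to +1.8 kcal/mol: this step lies inside that span. For a next step computed alike expect the barrier at ωB97M-V/def2-TZVP within 0.5 kcal/mol of its barrier at M06-2X/def2-TZVP plus the class's median: for eight of ten or more of the counted steps the allowance was enough. Left as they are, this step's two barriers are 1.5 kcal/mol apart; after the median is added the sum, 36.6 kcal/mol, stands 0.0 kcal/mol away, within the allowance. This step is not among the 121 steps counted.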